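The bonds to be made and broken in `C/[C:8]([CH3:6])=[CH:3]/[CH:1]=[N:7]/c1cccc(Cl)c1>>C[C:8](=[CH2:6])/[CH:3]=[CH:1]\[NH:7]c1cccc(Cl)c1` are two: H6-N7 forms and H6-C6 breaks, as the hydrogen H6 passes from carbon to nitrogen within one molecule. The reactant is an imine carrying a carbon-carbon double bond next to its imine carbon. C1 bears one hydrogen and is joined to N7 by a double bond and to C3 by a single bond. C3 bears one hydrogen and is double-bonded to C8. C8 bears two methyl groups, and C6 is the carbon of one of them. N7 bears a phenyl ring with a chlorine atom in the meta position to nitrogen, and in the reactant it bears no hydrogen. The transfer of H6 goes with a shift of the double bonds along the chain from C6 to N7: C6-C8 rises to a double bond, C8-C3 drops to a single bond, C3-C1 rises to a double bond, and C1-N7 drops to a single bond. In the product, N7 is an amine nitrogen bearing the former H6, and C6 is a methylene end with two hydrogens. For this reaction's class there is a card (a summary in numbers, counted over reactions of one class), made from 38 reactions that we computed ourselves; as drawn, each is a [1,5] sigmatropic shift of hydrogen from a methyl group, cis to the imine carbon and facing the lone pair of nitrogen, to the nitrogen of a 1-azadiene, giving a dienamine; without exception they start from an aldimine of 3-methylbut-2-enal with a carbon group on nitrogen or an N-methyl aldimine of a 2-substituted 3-methylbut-2-enal. The setting: electronic energy, ωB97M-V/def2-TZVP//B3LYP-D3(BJ)/def2-SVP, the gas phase; a barrier is measured from the minimum at the reactant end of the path. Half of the card's barriers lie under 28.9 kcal/mol, half over it; the middle eight tenths reach from 28.1 kcal/mol to 29.5 kcal/mol. Estimating each member by the median of all the others gives a mean absolute error of 0.5 kcal/mol, and 100% of the members come out within two kcal/mol. This reaction's own estimate, made without it, is 28.9 kcal/mol. The calculation on this reaction itself puts the barrier at 29.0 kcal/mol. Among the card's barriers this one lies inside the span that holds eight of ten. By 0.1 kcal/mol the estimate is too low: a miss smaller than the card's mean error, 0.5 kcal/mol. At the saddle point, for H6-N7 eight of ten of the card's reactions have 1.31 Å to 1.33 Å, the card estimates 1.32 Å, and the calculation gives 1.32 Å; for H6-C6 eight of ten of the card's reactions have 1.39 Å to 1.41 Å, the card estimates 1.40 Å, and the calculation gives 1.40 Å.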